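The ring of atoms to keep an eye on in `CC(=O)[CH:3]=[N+:6]=[N-:7].CC/[CH:1]=[CH:4]/C>>CC[C@H:1]1[N:7]=[N:6][C@H:3](C(C)=O)[C@@H:4]1C` is C3, N6, N7, C1, C4: five atoms at the saddle point, and every bond that changes lies on it.

Walk the atoms. C3 is the diazo carbon: it carries one hydrogen and the acetyl group and is drawn with a double bond to N6. N6 is the central nitrogen, formal plus, double-bonded to N7, the terminal nitrogen, formal minus. So the diazo unit gives the ring three of its members. The other two come from the alkene: C1 carries the ethyl group, C4 carries the methyl group, each has one hydrogen, and the two alkyl groups are drawn trans on the double bond C4-C1.

Now which ends meet. The drawn product pairs C3 with C4 and N7 with C1, so the acetyl-bearing carbon is bonded to the methyl-bearing carbon, and the terminal nitrogen to the ethyl-bearing carbon. The opposite pairing gives a different regioisomer, which is not this step.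

Book-keeping with arrows, going round the ring: the lone pair on N7 goes out to C1, so N7-C1 forms. C4-C1 drops to a single bond, its freed pair goes to C3, and C3-C4 forms. C3-N6 drops to a single bond, and that pair stays on N6 as a lone pair. Three pairs of electrons shift, all in the same step.

Check the result against the drawing of the product. N6 and N7 carry no formal charge there. N6-N7 stands double on both sides of the arrow. The product ring runs C1, N7, N6, C3, C4 and back to C1, with the ethyl group on C1, the methyl group on C4 and the acetyl group on C3. In the optimised transition state the acetyl carbonyl group is s-trans to the C3-N6 bond, and that is the structure the energies belong to.

No structure was relaxed in a solvent: each number there rests on single points at the gas-phase geometries and is set against the gas phase; energies are electronic, at B3LYP-D3(BJ)/def2-SVP, the barrier counted from the complex of the two partners; 0.5 kcal/mol or less counts as about the same. For this step the calculation finds a barrier of 23.0 kcal/mol in the gas phase. Acetonitrile raises the barrier by 0.4 kcal/mol in the conductor-like model and lowers it by 0.2 kcal/mol in SMD: both count as about the same as in the gas phase. Toluene raises the barrier by 0.2 kcal/mol in the conductor-like model and lowers it by 0.2 kcal/mol in SMD: both count as about the same as in the gas phase. In the conductor-like model the barrier comes out about the same in acetonitrile and in toluene: 0.2 kcal/mol apart. Charges are IAO charges.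

As drawn, the labelled atoms are the diazo carbon C3, the nitrogens N6 and N7, and the alkene carbons C1 and C4; at them C3-C4 forms, N7-C1 forms, C3-N6 drops to a single bond, C4-C1 drops to a single bond, and N6-N7 stands double on both sides.

Signs aside, the labelled atoms bear 0.25 e less charge at the transition state than at the reactant end of the path. Of every 100 steps computed alike whose labelled atoms bear over 0.10 e less charge, signs aside, at the transition state, acetonitrile in the conductor-like model lowers the barrier in 31, leaves it about the same in 35 and raises it in 34: this step is one of the 35 with about the same barrier; in SMD acetonitrile leaves this step's barrier about the same.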